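`CN1CCC(Oc2ccc(Nc3ncc(Cl)[c:8]([NH:2][c:3]4[cH:1]cc[cH:9][c:4]4-[c:6]4[n:10]([CH3:7])nn[n:12]4)n3)cc2)CC1`

The moving part is the C4-C6 bond, which joins a benzene ring to a tetrazole ring in this molecule: `CN1CCC(Oc2ccc(Nc3ncc(Cl)[c:8]([NH:2][c:3]4[cH:1]cc[cH:9][c:4]4-[c:6]4[n:10]([CH3:7])nn[n:12]4)n3)cc2)CC1`. At C3 the benzene ring carries N2, which links it to C8 of a pyrimidine ring bearing chlorine, and the far end of the chain holds a further benzene ring, joined through oxygen to a piperidine ring with a methyl group on its nitrogen. What happens here is the passage of two linked aromatic rings through one plane. Next to the axis, N10 bears a methyl group, N12 is bare, C3 bears a nitrogen substituent and C9 bears a hydrogen. The neural network potential OrbMol v2 supplied both geometries and energies.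

The forecaster pictured the passage through the plane with the amino-bearing side beside the bare ring nitrogen and the ring hydrogen side beside the methylated one. The main price of that flat form was placed on the C9 side, where the methyl on N10 pressed against H9, although this was judged a real but limited clash, since the tetrazole, as the smaller ring, splayed its substituents further apart than a benzene ring in an ordinary biaryl. Regained conjugation between the rings was counted as offsetting part of that strain. On the other edge, H2 on N2 was seen pointing at N12 and closing an internal hydrogen-bonded ring, an attraction judged strongest near planarity, so that side was thought to help rather than hinder. The pyrimidine on N2 pointed away from the tetrazole and was given almost no weight, beyond perhaps a little buttressing of the amine. The start was therefore pictured as moderately twisted, with the methyl relieved while the hydrogen bond largely survived, and well short of the near-right-angle arrangement of a plain biaryl substituted on both sides. The barrier was forecast as low, set by the methyl strain minus the gains from hydrogen bonding and conjugation.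

The calculation gives the following geometry along the path. At the transition state C3 faces N12 and C9 faces N10. The passage with C3 facing N10 was not computed. The twist of one ring against the other goes from about 40° at the start to 4° at the transition state and to about 40° at the end. The dihedral angle C3-C4-C6-N10 is 175° at the saddle. A turn about N2-C3 comes with the motion. Where C3 passes N12, H2···N12 closes to 1.83 Å at the saddle point. On the edge where C9 faces N10, the closest contact at the saddle point is H9···H7 at 2.11 Å. The angle C4-C6-N12 reads 125° at the saddle, against 126° at the start and 126° at the end.

Energies are gas-phase electronic energy, measured from the starting form. End minus start comes to 0.0 kcal/mol, and the two count as level. Between these points the path crosses a 2.8 kcal/mol barrier. The path was traced from a single starting conformer. The forecast can now be scored. For the barrier the forecast came to 4.5 kcal/mol, 1.7 kcal/mol too high. The guess for the twist at the start, 48°, lay about 8° too wide. The potential approximates ωB97M-V/def2-TZVPD.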